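As drawn, `C[C:7]#[N+:1][S-:6].[CH:2]#[CH:4]>>C[c:7]1[n:1][s:6][cH:4][cH:2]1` has a methyl group on C7, one hydrogen on each of C2 and C4, and no further group on N1 or S6. As drawn, from left to right, this step is a 1,3-dipolar cycloaddition of a nitrile sulfide to an alkyne.

The nitrile sulfide, `C[C:7]#[N+:1][S-:6]`, presents a chain of three atoms behind its methyl group. C7 is joined to N1 by a triple bond, and N1 is joined to S6 by a single bond. N1 carries the formal positive charge and S6 the formal negative charge, while C7 carries no formal charge, and the molecule is neutral overall. S6 is the end of the chain and, as drawn, is bonded to N1 alone. The methyl group stands on the opposite end of the chain, at C7.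

The alkyne, `[CH:2]#[CH:4]`, is ethyne: C2 and C4 are joined by a triple bond, and each bears its one hydrogen. No substituent distinguishes the two carbons as drawn, and the labels alone tell them apart.

Two bonds form in this step. C7-C2 joins the nitrile carbon to one alkyne carbon, and S6-C4 joins the sulfur to the other. No bond breaks. The nitrogen-sulfur bond, the bond from the methyl group to C7 and both bonds to hydrogen are drawn on both sides of the reaction. In the product written with alternating bonds, C7-N1 drops to a double bond, and C2-C4 drops to a double bond as well.

The product, `C[c:7]1[n:1][s:6][cH:4][cH:2]1`, holds a new five-membered ring closed by C7-C2 and S6-C4, and it carries no formal charges. Sulfur now bears a carbon as well as nitrogen, and C7 keeps the methyl group as the one substituent on the ring other than hydrogen.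

Counted from the separated molecules; in this class two molecules meet at the saddle point; all at B3LYP-D3(BJ)/def2-SVP, geometries and harmonic frequencies too, as ideal gases at 298.15 K and 1 atm each. Added here are the changes in zero-point energy and thermal enthalpy and the entropy term, which is minus the temperature times the change in entropy. In electronic energy 6.3 kcal/mol, in free energy 15.6 kcal/mol: this reaction's correction comes to +9.3 kcal/mol. By itself the entropy term is +9.3 kcal/mol: two molecules that moved freely are one unit at the saddle point, and that motion is now vibration. Four in five of 337 counted reactions of the class show a correction from +10.6 kcal/mol to +13.8 kcal/mol, median +12.0 kcal/mol; here it lies under that range. What to try on a further reaction of the class: add 12.0 kcal/mol, allow a margin of 1.8 kcal/mol; at least four cases in five stayed inside that. 6.3 kcal/mol plus 12.0 kcal/mol makes 18.3 kcal/mol; computed: 15.6 kcal/mol; the gap, 2.7 kcal/mol, lies outside the margin.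

How often such an estimate holds was counted on some computed cases of the class; for further cases it may hold less often.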